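Looking at `C/[CH:3]=[C:1](\C)[C:2](N)=O`, the forecaster thought at once of a four-centre loss of a formamide unit. Let us draw what the structures themselves give us. In the reactant, H3 sits on C3, C3 is doubly bonded to C1, and C1 carries the amide carbon C2. In the products, `C[C:3]#[C:1]C` and `N[CH:2]=O`, the former H3 sits on C2, and C1 and C3 share a triple bond. So C2-H3 forms, C3-H3 breaks and C2-C1 breaks. The reacting atoms C1, C2, C3 and H3 make a ring of four atoms at the transition state.

Now the forecaster's argument. The forecaster reasoned that two sigma bonds exchanging within so small a ring would be orbitally disfavoured, so the climb should be very high. It reasoned that the two methyl groups would give the transition state almost no help. The forecaster argued that the amino group would make C2 a poorer acceptor for hydrogen, and that it would keep the bond from C2 to C1 strong. The vinylic bond to hydrogen at C3 was thought to be a strong one to break as well. The forecaster judged that turning a conjugated amide into an alkyne and formamide should cost energy overall. From that it inferred that the transition state should look like the products. It pictured C2-C1 as well stretched there, and it expected C3-H3 to be considerably elongated.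

We turn to the geometry of the saddle point. The calculation gives C2-H3 at 1.25 Å and C3-H3 at 1.68 Å and C2-C1 at 1.65 Å at the transition state. On the two bonds to H3: C3-H3 at the transition state, 1.68 Å, is longer than C2-H3, 1.25 Å.

To ask how far each bond has changed we need a measure: the bond orders are of Wiberg's kind, in the IAO basis and the charges are IAO charges, at B3LYP-D3(BJ)/def2-SVP on the data set's geometries. On the bond that forms: C2-H3 has made 68% of its change in bond order at the transition state. On the two bonds that break: C3-H3 has made 77% of its change in bond order, and C2-C1 has made 30% of its change in bond order. Set side by side, the bond order of C3-H3 at the transition state, 0.21, is smaller than that of C2-C1, 0.68. The calculation also gives C1-C3 with a bond order of 2.00 at the transition state. As an average over the ring, the three forming and breaking bonds have made 58% of their change in bond order on average.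

Then the energies, and a word on convention before we write any on the board: the level is B3LYP-D3/TZVP in the gas phase and the energies are given in electronic energy, unless something else is named; a barrier is counted from the reactant as the data set optimised it on its own. The RGD1 data set reports no path followed from this saddle point at a DFT level; it assigned the saddle point to this reaction with a trained classifier; the energies, at B3LYP-D3/TZVP, are the set's own, and the bond orders and charges are ours, at B3LYP-D3(BJ)/def2-SVP on the set's geometries. For the forward step the calculation gives a barrier in electronic energy at B3LYP-D3/TZVP in the gas phase (above the reactant as the data set optimised it on its own) that comes to 112.0 kcal/mol. For the balance of the two sides it gives a reaction energy in electronic energy at B3LYP-D3/TZVP in the gas phase (between the molecules of the two sides, each as the data set optimised it on its own) that comes to 36.1 kcal/mol. For the way back, alkyne plus formamide, it gives a 75.9 kcal/mol reverse barrier in electronic energy at B3LYP-D3/TZVP in the gas phase (above the separate products, each as the data set optimised it on its own).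

Now we go through the items one at a time. On the height of the climb: the blind forecast of 76.0 kcal/mol for the barrier in electronic energy at B3LYP-D3/TZVP in the gas phase (above the reactant as the data set optimised it on its own) was 36.0 kcal/mol too low. On the vinylic bond to hydrogen: the blind forecast of 1.45 Å for C3-H3 at the transition state was 0.23 Å too short. On the bond between the amide carbon and the alkene carbon: the forecast of 2.10 Å for C2-C1 was 0.45 Å too long. On the look of the saddle point: the blind forecast that the transition state would be late does not hold: the transition state is central.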